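Let us start with what is attached to what in `Fc1c(F)c(F)c([N:1]=[N+:5]=[N-:7])c(F)c1F.O=C1C[C:6](=[CH2:2])C(=O)O1>>O=C1C[C@:6]2(C(=O)O1)[N:7]=[N:5][N:1](c1c(F)c(F)c(F)c(F)c1F)[CH2:2]2`. On the left we have an azide chain of N1, N5 and N7. N1 carries the pentafluorophenyl ring, with fluorine on the other five ring carbons, and N7 at the outer end carries no substituent. N5 sits in the middle with the formal positive charge, and N7 holds the formal negative charge. The partner is a five-membered cyclic anhydride with an exocyclic double bond. That double bond joins C2 to C6. C2 is a methylene end with two hydrogens. C6 is a ring atom, joined on one side to a ring methylene group and on the other to a carbonyl carbon of the anhydride.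

The step drawn here, read from left to right, is a 1,3-dipolar cycloaddition of an azide to an alkene.

Reading across the arrow, N1-C2 forms and N7-C6 forms, two new bonds in the same step. C2-C6 drops to a single bond, and N1-N5 drops to a single bond. The drawn product holds two five-membered rings that share one carbon, and that shared carbon is C6. Two matters stay open: where the transition state lies and how high the barrier is.

Before we read any energy, a note on the conventions. Unless something else is named, barriers are counted from the complex of the two partners and given in electronic energy, in the gas phase, at B3LYP-D3(BJ)/def2-SVP. The bond orders are of Wiberg's kind, in the IAO basis and the charges are IAO charges. Along the path the bonds change in one stage.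

Our two gauges are the gaps N1-C2 and N7-C6, and we keep our eyes on those four atoms. 4% of the way along the stretch of the path in which the bonds change, the electronic energy at B3LYP-D3(BJ)/def2-SVP in the gas phase lies 9.6 kcal/mol above the complex of the two partners; N1-C2 measures 2.44 Å (bond order 0.08), N7-C6 measures 2.70 Å (0.04).

Where does the transition state lie? 46% of the stretch of the path in which the bonds change lies before the transition state.

How far, taken over the two forming bonds, has the change gone at the transition state? At the transition state the two forming bonds stand, on average, at 36% of their change in bond order; under 40% counts as early and over 60% as late, so it is early; the per cent of the stretch measures something else, the place on the way.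

How high is the barrier? The calculation gives an 18.2 kcal/mol barrier in electronic energy above the complex of the two partners at B3LYP-D3(BJ)/def2-SVP in the gas phase. Beside it stands a 22.0 kcal/mol barrier in electronic energy above the complex of the two partners at ωB97M-V/def2-TZVP//B3LYP-D3(BJ)/def2-SVP in the gas phase.

Back on the path, N1, C2, N7 and C6 are again the atoms to read. 46% of the way along the stretch of the path in which the bonds change, the electronic energy at B3LYP-D3(BJ)/def2-SVP in the gas phase lies 18.2 kcal/mol above the complex of the two partners; N1-C2 measures 2.04 Å (bond order 0.39), N7-C6 measures 2.22 Å (0.31).

Here, at 46% of that stretch the path is not yet at its end: the energy there lies 32.8 kcal/mol above the minimum at the product end of the path. The step has a reaction energy that comes to -14.6 kcal/mol in electronic energy between the minima at the two ends of the path at B3LYP-D3(BJ)/def2-SVP in the gas phase.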